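The question is which bonds are new and which are gone, and between which labelled atoms, in `CC[C:5]#[N+:8][CH2-:1].C/[CH:6]=[N:9]/C>>CC[C:5]1=[N:8][CH2:1][N:9](C)[C@@H:6]1C`. In `[CH2-:1][N+:8]#[C:5]CC`, an ethyl group sits on C5, and C5 is triply bonded to the positively charged N8; the other neighbour of N8 is C1, a methylene end that bears the negative charge. In `C/[CH:6]=[N:9]/C`, C6 carries a methyl group and one hydrogen, and N9 carries a methyl group. As drawn, from left to right, this step is a 1,3-dipolar cycloaddition of a nitrile ylide to an imine. The product `CC[C:5]1=[N:8][CH2:1][N:9](C)[C@@H:6]1C` is a neutral five-membered ring that holds two nitrogen atoms. Two bonds form: C5-C6 and C1-N9. No bond breaks outright. C6-N9 drops to a single bond. The triple bond of the ylide stands as a double bond in the ring. The formal charges on N8 and C1 are gone. C1 now links N8 and N9, and C6 is a stereocentre, drawn with one configuration.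

All energies are electronic energies in the gas phase; the geometries come from B3LYP-D3(BJ)/def2-SVP and stay the same at both levels; a reaction energy is the difference between the separate, relaxed molecules of the two sides. At B3LYP-D3(BJ)/def2-SVP this step's reaction energy is -62.1 kcal/mol; at B3LYP-D3(BJ)/def2-TZVP it is -56.1 kcal/mol; that is a shift of +6.0 kcal/mol. Among the 45 steps counted for this class, the shift has a median of +5.9 kcal/mol, eight of ten from +5.2 kcal/mol to +7.0 kcal/mol; this step, one of those counted, lies inside that span. For a further step in this class, the class's rule gives that step's reaction energy at B3LYP-D3(BJ)/def2-TZVP as the one at B3LYP-D3(BJ)/def2-SVP plus 5.9 kcal/mol, allowing 1.1 kcal/mol, that span's farthest reach from its median; what the margin covers is the shift's spread among the counted steps, not the error of either level. On this step: -62.1 kcal/mol plus 5.9 kcal/mol gives -56.2 kcal/mol; at B3LYP-D3(BJ)/def2-TZVP the calculation gives -56.1 kcal/mol; the difference, 0.1 kcal/mol, is inside the margin. B3LYP-D3(BJ)/def2-TZVP puts this step's reaction energy too high: on the same geometries ωB97M-V/def2-TZVP gives -67.5 kcal/mol.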